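Which bonds are made and broken in `C[C:5](=[S:2])[O:4][c:8]1ccc(C=O)cc1>>C[C:5]([S:2][c:8]1ccc(C=O)cc1)=[O:4]`, and what stands at the reacting atoms on each side? The bond C8-S2 has to form, and the bond C8-O4 has to break. The step drawn here, read from left to right, is a 1,3 shift of an aryl group from oxygen to sulfur in O-aryl thiono compounds. The reactant is a thiono ester of acetic acid, neutral like the product, which is its isomer. Its carbon C5 carries a methyl group, a double bond to the terminal sulfur S2 and a single bond to O4. O4 links C5 to C8, a carbon of a benzene ring. C8 bears no hydrogen, each of its two ring neighbours bears one, and the ring carbon para to C8 carries a formyl group. The product is a thioester of acetic acid. In it, S2 links C5 to C8, and O4 is a terminal oxygen on C5. The bond O4-C5 rises to a double bond, and the bond C5-S2 drops to a single bond. C5 is the carbonyl carbon of the product, bonded to the methyl carbon, O4 and S2. Each reaction energy is taken between the reactant and the product, each at its lowest located minimum; electronic energies in the gas phase are used throughout; the geometries come from B3LYP-D3(BJ)/def2-SVP and stay the same at both levels. For this step the calculation gives a reaction energy of -10.8 kcal/mol at B3LYP-D3(BJ)/def2-SVP and of -13.0 kcal/mol at B3LYP-D3(BJ)/def2-TZVP; that is a shift of -2.2 kcal/mol. For this class (253 counted steps), the median shift is -2.4 kcal/mol, with eight of ten between -2.9 kcal/mol and -2.2 kcal/mol; this step is among those counted and lies at the upper end of that span. As to a further step of the class, take 2.4 kcal/mol off its reaction energy at B3LYP-D3(BJ)/def2-SVP to estimate the one at B3LYP-D3(BJ)/def2-TZVP, with a margin of 0.5 kcal/mol (how far that span reaches from its median); that margin is on the change of level alone. On this step: -10.8 kcal/mol less 2.4 kcal/mol gives -13.2 kcal/mol, against -13.0 kcal/mol at B3LYP-D3(BJ)/def2-TZVP, a gap of 0.2 kcal/mol, inside the margin; taken over unchanged, the value at B3LYP-D3(BJ)/def2-SVP would lie 2.2 kcal/mol from the one at B3LYP-D3(BJ)/def2-TZVP.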